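`[BH3-:9][NH3+:8].C[C:4](C)=[N:5]c1cccc(F)c1>>[BH2:9][NH2:8].C[CH:4](C)[NH:5]c1cccc(F)c1`

`[BH3-:9][NH3+:8].COC(=O)C[N:5]=[C:4](C)C>>[BH2:9][NH2:8].COC(=O)C[NH:5][CH:4](C)C`

One class holds both reactions shown: taken from left to right as drawn, either one is a transfer of two hydrogens from an amine borane to an imine.

Both the 3-fluorophenyl member and the (methoxycarbonyl)methyl member start from the same amine borane, B9 bonded to N8, and both end with the same small boron-nitrogen molecule, B9 and N8 now carrying two hydrogens each. The partner on the left-hand side is in each case an imine: C4 carries two methyl groups and is double-bonded to N5. On the right-hand side that partner has become a secondary amine. Two bonds form, H8-N5 and H9-C4, so N5 and C4 each have a hydrogen they lacked. Two bonds break, H8-N8 and B9-H9. C4-N5 drops to a single bond.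

The one change between the members is the group on N5, an atom whose bonds change, and it sits on N5 on both sides. In the 3-fluorophenyl member a ring carbon is bonded directly to N5, and the fluorine stands further off, at the meta position of that ring. In the (methoxycarbonyl)methyl member a methylene carbon is bonded directly to N5, and the ester group stands further off, on that methylene carbon. In both members N5 lies between the group and C4.

Right-hand side less left-hand side, taken between the separate, relaxed molecules of the two sides: that is either member's reaction energy; reaction energies are ranked with their signs, the more negative being the lower, and not ranked at 1.0 kcal/mol or less apart; neither kind of energy has structures of its own: structures and harmonic frequencies are those of B3LYP-D3(BJ)/def2-SVP; neither the level nor the medium changes: each number is a reaction energy at B3LYP-D3(BJ)/def2-SVP in the gas phase; each free energy is that of ideal gases at 1 atm and 298.15 K.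

In electronic energy the 3-fluorophenyl member shows a reaction energy of -29.6 kcal/mol, the (methoxycarbonyl)methyl member one of -27.9 kcal/mol; the difference comes to 1.7 kcal/mol, and the lower value belongs to the 3-fluorophenyl member.

In free energy the reaction energy of the 3-fluorophenyl member is -26.7 kcal/mol and that of the (methoxycarbonyl)methyl member -25.6 kcal/mol; the two differ by 1.1 kcal/mol, with the 3-fluorophenyl member the lower.

The (methoxycarbonyl)methyl member's reaction energy less the 3-fluorophenyl member's equals the energy of an exchange on paper, in which the (methoxycarbonyl)methyl member's reaction runs forwards and the 3-fluorophenyl member's backwards.

On going from electronic energy to free energy the reaction energy of the 3-fluorophenyl member shifts by +2.9 kcal/mol, the one of the (methoxycarbonyl)methyl member by +2.3 kcal/mol; the difference between the two changes by 0.6 kcal/mol, from +1.7 kcal/mol to +1.1 kcal/mol.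

For 151 pairs from 125 reactions of the class, one reaction energy shifts by 2.0 kcal/mol and a pair's difference by 0.4 kcal/mol (median sizes); in eight pairs out of ten the difference changes by 0.8 kcal/mol at most; 95 pairs can be ranked in electronic energy, and in free energy the ranking is unchanged in 83, reversed in none and lost, as too close, in 12; this pair was itself counted.

Looking ahead to the next pair of this class, the difference in electronic energy serves as the estimate in free energy, to within 0.8 kcal/mol eight times out of ten; of the 95 ranked pairs the ranking survives in 83; the 0.4 kcal/mol of a difference compares with 2.0 kcal/mol for a reaction energy on its own: at least double; the counts compare one setting with the other and give no verdict on the harmonic treatment.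

Carried over unchanged, this pair's difference would be off by 0.6 kcal/mol, within the 0.8 kcal/mol allowed; the ranking is the same both times: the 3-fluorophenyl member lies lower in electronic energy and in free energy.

How often such an estimate holds was counted on some computed cases of the class; for further cases it may hold less often.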